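`C[Si](C)(C)[N:4]=[N+:1]=[N-:2].[CH:9]#[CH:5]`

Which bonds have to be made and broken among N4, N1, N2, C5 and C9 in `C[Si](C)(C)[N:4]=[N+:1]=[N-:2].[CH:9]#[CH:5]>>C[Si](C)(C)[n:4]1[n:1][n:2][cH:5][cH:9]1`? As drawn, from left to right, this step is a 1,3-dipolar cycloaddition of an azide to an alkyne. Start with the two molecules. The left one, `C[Si](C)(C)[N:4]=[N+:1]=[N-:2]`, is trimethylsilyl azide: a chain of three nitrogens, N4, N1 and N2, with N4 joined to a silicon that carries three methyl groups. N4 is drawn with a double bond to N1, and N1 with a double bond to N2. N1 bears a formal positive charge and N2 a formal negative charge. The right one, `[CH:9]#[CH:5]`, is acetylene: C9 and C5 are joined by a triple bond, and each carbon carries one hydrogen. What has to be made, then? Two new bonds form: N4-C9 and N2-C5. The silicon-bearing end of the nitrogen chain meets C9, and the bare end, N2, meets C5. And what has to be broken? No bond breaks outright. N4-N1, N1-N2 and C9-C5 all stay in place, each with a bond order that goes down. At the saddle point the reacting atoms form a ring of five atoms. What is new in the product, `C[Si](C)(C)[n:4]1[cH:9][cH:5][n:2][n:1]1`? It has a five-membered ring of three nitrogens and two carbons, closed by the two new bonds. N4 now bears the trimethylsilyl group as well as its two ring neighbours, C9 and C5 each carry their hydrogen, N1 and N2 carry no substituent, and the formal charges are gone. The geometries come from B3LYP-D3(BJ)/def2-SVP; the barriers, electronic energies in the gas phase, count from the separated molecules. At M06-2X/def2-TZVP this step's barrier is 23.5 kcal/mol, at ωB97M-V/def2-TZVP 21.3 kcal/mol: a move by -2.2 kcal/mol. For that change the class's median is -2.7 kcal/mol over 131 steps computed alike; eight of ten lie between -3.2 kcal/mol and -2.3 kcal/mol; this step lies over the upper end of that span. Add the class's median to a barrier at M06-2X/def2-TZVP: in eight of ten or more of these steps the sum lay within 0.5 kcal/mol of the barrier at ωB97M-V/def2-TZVP; on a next step of the class allow for as much. For this step the sum is 20.8 kcal/mol and the barrier at ωB97M-V/def2-TZVP 21.3 kcal/mol: 0.5 kcal/mol apart, within the allowance; that allowance is the span's longer side: a step can lie beyond the nearer end of the span and within the allowance; without the median added the miss is 2.2 kcal/mol; this step is itself among the 131 steps counted.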